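Which bonds change in the step `FC(F)(F)/[C:6]([C:1](c1ccccc1)=[CH2:2])=[CH:3]/[CH3:5]>>FC(F)(F)/[C:6](=[C:1](\c1ccccc1)[CH3:2])[CH:3]=[CH2:5]`, and how does its barrier stand among the steps of its class? H5-C2 has to form and H5-C5 has to break. As drawn, from left to right, this step is a [1,5]-sigmatropic hydrogen shift. The reactant `[CH2:2]=[C:1](/[C:6](=[CH:3]\[CH3:5])C(F)(F)F)c1ccccc1` is an open-chain diene, and the five carbons C5, C3, C6, C1 and C2 make up the chain that carries the change. C5 is a methyl carbon with three hydrogens, and H5 is one of them. C5 is joined to C3 by a single bond. C3 carries one hydrogen and is joined to C6 by a double bond. C6 carries the trifluoromethyl group and has no hydrogen, and a single bond joins it to C1. C1 carries the phenyl ring and is joined by a double bond to C2, a methylene end with two hydrogens. H5 thus stands on one end of the chain, and C2 is the other end. In the same step, C5-C3 rises to a double bond, C3-C6 drops to a single bond, C6-C1 rises to a double bond and C1-C2 drops to a single bond. In the product `[CH2:5]=[CH:3]/[C:6](=[C:1](\[CH3:2])c1ccccc1)C(F)(F)F`, C2 is a methyl carbon bearing the former H5, C5 is a methylene end, and the new double bonds are C5-C3 and C6-C1; the trifluoromethyl group stays on C6 and the phenyl ring on C1. The geometries come from B3LYP-D3(BJ)/def2-SVP; the barriers, electronic energies in the gas phase, count from the reactant at its lowest located minimum. The barrier of this step: 40.2 kcal/mol at M06-2X/def2-TZVP; 40.6 kcal/mol at ωB97M-V/def2-TZVP; the move, +0.4 kcal/mol. For that change the class's median is +0.2 kcal/mol over 502 steps computed alike; eight of ten lie between -0.4 kcal/mol and +1.0 kcal/mol; this step lies inside that span. A small median move, +0.2 kcal/mol: on a next step of this class computed alike allow for 0.8 kcal/mol around the barrier at M06-2X/def2-TZVP with the median added: so near the sum came to the barrier at ωB97M-V/def2-TZVP in eight of ten or more of these steps. For this step the sum is 40.4 kcal/mol and the barrier at ωB97M-V/def2-TZVP 40.6 kcal/mol: 0.2 kcal/mol apart, within the allowance.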